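`CC(C)[C:8]#[N+:6][O-:9].OC[C:4]#[CH:1]`

An isopropyl group sits on C8 of the nitrile oxide `CC(C)[C:8]#[N+:6][O-:9]`, and C8 is joined to N6, which carries the terminal oxygen O9. In the alkyne `OC[C:4]#[CH:1]` a hydroxymethyl group sits on C4, while C1 bears hydrogen alone. The reaction as drawn is `CC(C)[C:8]#[N+:6][O-:9].OC[C:4]#[CH:1]>>CC(C)[c:8]1[n:6][o:9][c:4](CO)[cH:1]1`. The step drawn here, read from left to right, is a 1,3-dipolar cycloaddition of a nitrile oxide to an alkyne. Two bonds form: C8-C1 joins the isopropyl-bearing carbon to the alkyne's hydrogen-bearing end, and O9-C4 closes the ring. The drawn product has a ring of five atoms, with the hydroxymethyl group on the carbon next to the ring oxygen.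

The forecaster reasoned that the cost of the barrier would lie in bending the linear dipole and distorting the alkyne. It reasoned that the isopropyl group would add a small penalty and also stabilize the dipole somewhat. The hydroxymethyl group should perturb the step only weakly. The forecaster reasoned that the reaction would trade two pi bonds for two sigma bonds. The forecaster thought the new aromatic ring would add to the release of energy, even after the loss of the dipole's delocalization.

One saddle point carries several barriers, all of them correct, so the convention comes first. Unless something else is named, an energy here is an electronic energy at ωB97M-V/def2-TZVP on geometries from B3LYP-D3(BJ)/def2-SVP in the gas phase and a barrier is counted from the separated molecules. On that footing the calculation finds a 10.7 kcal/mol barrier in electronic energy above the separated molecules at ωB97M-V/def2-TZVP//B3LYP-D3(BJ)/def2-SVP in the gas phase. The blind forecast of 13.0 kcal/mol for the barrier in electronic energy above the separated molecules at ωB97M-V/def2-TZVP//B3LYP-D3(BJ)/def2-SVP in the gas phase came out 2.3 kcal/mol too high.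

The next quantities bring in nuclear motion and temperature. With the zero-point term the saddle point stands at an 11.6 kcal/mol barrier in electronic energy with zero-point energy above the separated molecules at ωB97M-V/def2-TZVP//B3LYP-D3(BJ)/def2-SVP in the gas phase. The enthalpy version is an 11.0 kcal/mol barrier in enthalpy above the separated molecules at ωB97M-V/def2-TZVP//B3LYP-D3(BJ)/def2-SVP in the gas phase. Free energy brings a 24.1 kcal/mol barrier in free energy (harmonic, 1 atm) above the separated molecules at ωB97M-V/def2-TZVP//B3LYP-D3(BJ)/def2-SVP in the gas phase. The treatment of the low modes then gives a 24.6 kcal/mol barrier in free energy (low modes after Grimme, 1 atm) above the separated molecules at ωB97M-V/def2-TZVP//B3LYP-D3(BJ)/def2-SVP in the gas phase. The standard state of a free energy for dissolved molecules is unit molarity of each species, whereas a pressure standard state fixes unit pressure. At that molar standard state the calculation has a 22.2 kcal/mol barrier in free energy (harmonic, 1 M) above the separated molecules at ωB97M-V/def2-TZVP//B3LYP-D3(BJ)/def2-SVP in the gas phase. With the low modes treated as before, the figure is a 22.7 kcal/mol barrier in free energy (low modes after Grimme, 1 M) above the separated molecules at ωB97M-V/def2-TZVP//B3LYP-D3(BJ)/def2-SVP in the gas phase.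

The choice of method is a separate question from the kind of energy. Across the methods, on the geometries optimised at B3LYP-D3(BJ)/def2-SVP, the saddle point's and those of the minima on both sides, the barrier in electronic energy above the separated molecules in the gas phase comes to 4.9 kcal/mol at B3LYP-D3(BJ)/def2-SVP, 3.4 kcal/mol at B3LYP-D3(BJ)/6-31G(d), 13.0 kcal/mol at M06-2X/def2-TZVP and 10.7 kcal/mol at ωB97M-V/def2-TZVP. Each comparison can also be stated against the geometry's own method. Set against B3LYP-D3(BJ)/def2-SVP, B3LYP-D3(BJ)/6-31G(d)//B3LYP-D3(BJ)/def2-SVP lowers the barrier, counted from the separated molecules, by 1.5 kcal/mol; both barriers are in electronic energy in the gas phase. Set against B3LYP-D3(BJ)/def2-SVP, M06-2X/def2-TZVP//B3LYP-D3(BJ)/def2-SVP raises the barrier, counted from the separated molecules, by 8.1 kcal/mol; both barriers are in electronic energy in the gas phase.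

The continuum media come last. For the polar medium, going from the gas phase to a conductor-like polarizable continuum model of acetonitrile at B3LYP-D3(BJ)/def2-SVP, in electronic energy, raises the barrier, counted from the separated molecules, by 3.1 kcal/mol, and going from the gas phase to the SMD (solvation model based on density) continuum model of acetonitrile at B3LYP-D3(BJ)/def2-SVP, in electronic energy, raises the barrier, counted from the separated molecules, by 2.5 kcal/mol. For the other medium, going from the gas phase to a conductor-like polarizable continuum model of toluene at B3LYP-D3(BJ)/def2-SVP, in electronic energy, raises the barrier, counted from the separated molecules, by 1.8 kcal/mol, and going from the gas phase to the SMD (solvation model based on density) continuum model of toluene at B3LYP-D3(BJ)/def2-SVP, in electronic energy, raises the barrier, counted from the separated molecules, by 1.7 kcal/mol.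

Past the saddle point the path leads to the ring. The path has a reaction energy that comes to -71.9 kcal/mol in electronic energy between the minima at the two ends of the path at B3LYP-D3(BJ)/def2-SVP in the gas phase. The calculation also has a reaction energy that comes to -77.7 kcal/mol in electronic energy between the minima at the two ends of the path at ωB97M-V/def2-TZVP//B3LYP-D3(BJ)/def2-SVP in the gas phase. The step shows a reaction energy that comes to -85.7 kcal/mol in electronic energy between the separate, relaxed molecules of the two sides at ωB97M-V/def2-TZVP//B3LYP-D3(BJ)/def2-SVP in the gas phase. The blind forecast of -65.0 kcal/mol for the reaction energy in electronic energy between the separate, relaxed molecules of the two sides at ωB97M-V/def2-TZVP//B3LYP-D3(BJ)/def2-SVP in the gas phase came out 20.7 kcal/mol too high.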